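Take the reaction as drawn and read off which groups sit on and next to the reacting atoms: `C[N+:6](=[CH2:7])[CH-:8]/[C:5](C)=[C:1](/C1OCCO1)[CH3:10]>>C[N:6]([CH3:7])/[CH:8]=[C:5](/C)[C:1](C1OCCO1)=[CH2:10]`. As drawn, from left to right, this step is a [1,6] shift of hydrogen from a methyl group, cis to the dipole on the far carbon of the vinyl group, to the methylene end of a vinyl azomethine ylide, giving an N-methyl-1-aminodiene. What does the reactant carry? N6 bears a methyl group and the positive formal charge, and it is joined to C7 by a double bond and to C8 by a single bond. C8 bears one hydrogen and the negative formal charge. C8 is bonded to C5, which bears a methyl group and is joined to C1 by a double bond. C1 bears the methyl carbon C10, which holds H10, and a five-membered ring with two oxygen atoms, attached through the ring carbon between those oxygens. Which bonds change? H10-C10 breaks and H10-C7 forms. In the same step, N6-C7 and C1-C5 each drop to a single bond, while C5-C8 and C10-C1 each rise to a double bond. What is new in the product? It has no formal charges, N6 bears two methyl groups, one of them C7, and C10 is a methylene end on C1. Counted from the reactant at its lowest located minimum: electronic energies, gas phase, geometries from B3LYP-D3(BJ)/def2-SVP throughout. The barrier of this step: 3.7 kcal/mol at B3LYP-D3(BJ)/def2-SVP; 7.6 kcal/mol at ωB97M-V/def2-TZVP; the move, +3.9 kcal/mol. That move has a median of +2.3 kcal/mol in its class (127 steps computed alike) and runs from +1.2 kcal/mol to +3.3 kcal/mol in eight of ten: this step lies over the upper end of that span. The barrier at ωB97M-V/def2-TZVP of a next step computed alike is estimated by its barrier at B3LYP-D3(BJ)/def2-SVP with the class's median added, give or take 1.1 kcal/mol: it held in eight of ten or more of these steps. Before anything is added, this step's two barriers stand 3.9 kcal/mol apart; with the median added the sum reads 6.0 kcal/mol and misses by 1.6 kcal/mol: outside the allowance. The 127 steps counted include this step.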